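`CC(C)(C)[S:4][O:6][CH2:1][C:8]#[C:9]C(F)(F)F`

A tert-butyl group sits on S4 and a trifluoromethyl group sits on C9 in the reactant `CC(C)(C)[S:4][O:6][CH2:1][C:8]#[C:9]C(F)(F)F`. What links these two ends? S4 is singly bonded to O6, O6 to the methylene carbon C1, and C1 to C8, which is joined to C9 by a triple bond.

What stands on the other side of the arrow? The product is `CC(C)(C)[S@@:4](=[O:6])[C:9](C(F)(F)F)=[C:8]=[CH2:1]`. S4 there bears the tert-butyl group, O6 and C9, and the drawing gives S4 a defined configuration. C9 bears S4 and the trifluoromethyl group, C8 has a double bond on each side, and C1 is a methylene end with two hydrogens.

The step drawn here, read from left to right, is a [2,3]-sigmatropic rearrangement of a propargylic sulfenate to an allenyl sulfoxide.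

Which bonds are new and which are gone? C9-S4 is the new bond, and C1-O6 breaks.

What becomes of the bonds between the remaining pairs of reacting atoms? O6-S4 rises to a double bond. C8-C1 rises to a double bond. C9-C8, a triple bond in the reactant, is a double bond in the product.

What shape do the reacting atoms take at the transition state? They form a ring of five atoms.

Reaction energies are differences between the reactant and the product, each at its lowest located minimum; the geometries come from B3LYP-D3(BJ)/def2-SVP and stay the same at both levels; all energies are electronic energies in the gas phase.

For this step the calculation gives a reaction energy of -4.1 kcal/mol at M06-2X/def2-TZVP and of -6.6 kcal/mol at ωB97M-V/def2-TZVP, a shift of -2.5 kcal/mol.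

Over 138 counted steps of this class, the shift has a median of -2.6 kcal/mol, eight of ten from -3.4 kcal/mol to -1.9 kcal/mol; this step, not one of those counted, lies inside that span.

Given a further step of the class, its reaction energy at M06-2X/def2-TZVP less 2.6 kcal/mol stands for the one at ωB97M-V/def2-TZVP, usually to within 0.8 kcal/mol, as far as that span reaches from the median; such a margin covers the move from one level to the other and says nothing of the error left at the second.

This step by the rule: -4.1 kcal/mol less 2.6 kcal/mol comes to -6.7 kcal/mol; the calculation at ωB97M-V/def2-TZVP has -6.6 kcal/mol, a gap of 0.1 kcal/mol, inside the margin; the rule aside, 2.5 kcal/mol separates the value at M06-2X/def2-TZVP from the value at ωB97M-V/def2-TZVP.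

How often such an estimate holds was counted on some computed cases of the class; for further cases it may hold less often.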